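Step notes, drawing in front of me: `C[C:3]1(C)[C:8](=O)[O:5][C@@H:2]1C1CCC1>>C[C:3](C)=[C:8]=O.C1CC([CH:2]=[O:5])C1`. C2 carries one hydrogen and a cyclobutyl group and is bonded to the ring oxygen O5; next to it, C3 carries two methyl groups; C8, bonded to both C3 and O5, carries the carbonyl oxygen. As drawn, from left to right, this step is a [2+2] cycloreversion of a beta-lactone to a ketene and a carbonyl compound.

The reactant `C[C:3]1(C)[C:8](=O)[O:5][C@@H:2]1C1CCC1` has a ring of four atoms, C2, C3, C8 and O5, with a stereocentre drawn at C2. The product side has two separate molecules. One is dimethylketene, `C[C:3](C)=[C:8]=O`, with C3 holding the two methyl groups and C8 holding the oxygen. The other is cyclobutanecarbaldehyde, `[O:5]=[CH:2]C1CCC1`, where C2 is the aldehyde carbon, with its hydrogen and the cyclobutyl group. Two bonds are gone: C3-C2 breaks and O5-C8 breaks. No pair of atoms is newly joined. C3-C8 rises to a double bond, and C2-O5 rises to a double bond. C8 now has two double bonds, one to C3 and one to its oxygen, and the aldehyde has no stereocentre at C2.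

Reaction energies are differences between the separate, relaxed molecules of the two sides; the comparison is of electronic energies in the gas phase; both levels are run on one set of geometries, from B3LYP-D3(BJ)/def2-SVP. This step's reaction energy reads 28.7 kcal/mol at B3LYP/def2-SVP and 35.4 kcal/mol at B3LYP-D3(BJ)/def2-SVP; that is a shift of +6.7 kcal/mol. In this class, with 167 steps counted, shifts run from +3.8 kcal/mol to +6.6 kcal/mol in eight cases of ten, with a median of +5.4 kcal/mol; this step, one of those counted, lies over that span. Given a further step of the class, the reaction energy at B3LYP-D3(BJ)/def2-SVP is estimated as the one at B3LYP/def2-SVP plus 5.4 kcal/mol, give or take 1.6 kcal/mol (how far the span above reaches from its median); that margin is on the change of level alone. For this step the rule yields 28.7 kcal/mol plus 5.4 kcal/mol, that is 34.1 kcal/mol, against 35.4 kcal/mol at B3LYP-D3(BJ)/def2-SVP; the difference, 1.3 kcal/mol, is inside the margin; a step beyond the span's end nearer the median can still lie inside the margin, which is the span's longer side.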